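The first reaction is `[H]/[N:5]=[C:1](C)\[C:10](C)=[CH:3]/C>>C[C:1]1=[C:10](C)[C@@H:3](C)[NH:5]1`, and the second reaction is `C1O[C@H]2[C@H:12]3[O:2][C@@H]1[C@@H:4]23>>C1O[C@H]2[C-:12]=[O+:2][C@@H]1[CH2:4]2`.

How far apart do the barriers of the open nitrogen chain closing to a four-membered ring and of the oxygen cage giving up its three-membered carbon ring lie, counted as electronic energy and again as free energy?

Take the first reaction as it stands on the page. The starting material is a short open chain with a nitrogen at one end. That nitrogen, N5, carries a hydrogen and is double bonded to C1. C1 carries a methyl group and is joined by a single bond to C10, which carries a methyl group of its own. C10 is double bonded to C3, and C3 carries a hydrogen and the third methyl group. Read along the chain, that gives a carbon-nitrogen double bond and a carbon-carbon double bond with a single bond between them. The two ends of the chain, N5 and C3, are the atoms that meet. C3-N5 forms, and a four-membered ring of N5, C1, C10 and C3 closes. C10-C3 drops to a single bond, C1-C10 rises to a double bond and C1-N5 drops to a single bond. The product holds its one double bond inside the ring, between C1 and C10, and N5 stands in the ring with its hydrogen still on it. C3 ends as a ring carbon with a hydrogen and a methyl group, and the drawing gives it a defined handedness. Every hydrogen and every methyl group stays on the atom that held it at the start. What is new at the end is the ring itself. At the transition state the four reacting atoms form a ring.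

The second reaction starts from a small cage of five carbons and two oxygens, with no open chain in it. Its hydrogens all sit on cage carbons, and it has no methyl group. C12 carries H12 and is bonded to O2, to C4 and to an unlabelled carbon. C12, C4 and that unlabelled carbon make up a three-membered ring. O2 links C12 to a further cage carbon, and that carbon is also bonded to C4. The other oxygen and a methylene carbon form a bridge between the unlabelled ring carbon and the carbon that holds O2. Two bonds break here and one forms. C12-C4 breaks, and the three-membered ring opens. C12-H12 breaks and C4-H12 forms, so H12 moves across from C12 to C4. C12-O2 rises to a double bond. At the end C4 carries the former H12 beside its own hydrogen and is bonded to two cage carbons. C12 holds no hydrogen, is bonded to O2 and to the unlabelled carbon alone, and carries a minus charge in the drawing, with a plus charge on O2. The pair of charges is new: the starting cage has none. At the transition state three of the four named atoms form a ring, and a bond that changes lies outside it.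

Now put the two drawings next to each other. Each has seven heavy atoms: six carbons and a nitrogen in the first reaction, five carbons and two oxygens in the second reaction. The first reaction builds a ring from a chain, while the second reaction opens a ring inside a cage. The first reaction has methyl groups and a nitrogen with a hydrogen on it; the second reaction has ether oxygens and hydrogens on cage carbons. The first reaction ends with no formal charges, and the second reaction ends with a charge pair on neighbouring atoms.

Side by side, one or more of the bonds that form or break in the second reaction end at a hydrogen atom, in the first reaction none does; both start from one molecule and end as one; the two are paired because their electronic barriers lie within 5.0 kcal/mol, their heavy atoms within three, they share no molecule and are not of one class.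

All barriers here stand at ωB97M-V/def2-TZVP on geometries from B3LYP-D3(BJ)/def2-SVP in the gas phase; each barrier is counted from the minimum at the reactant end of the path. Temperature 298.15 K; zero-point and thermal terms from a frequency calculation at B3LYP-D3(BJ)/def2-SVP.

The first reaction's barrier in kcal/mol: electronic energy 57.6; with zero-point energy 56.0; enthalpy 55.7; free energy (harmonic, 1 atm) 56.3; free energy (low modes after Grimme, 1 M) 56.1.

The second reaction's barrier in kcal/mol: electronic energy 58.2; with zero-point energy 55.0; enthalpy 55.0; free energy (harmonic, 1 atm) 55.1; free energy (low modes after Grimme, 1 M) 55.1.

Moving the standard state from 1 atm to 1 M leaves both free-energy barriers as they are: in each reaction one species goes in and one saddle point comes out. Apart from the standard state, the last step moves the first reaction's barrier by about -0.1 and the second's by about 0.0 kcal/mol: the low modes' treatment after Grimme.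

In electronic energy and in free energy (low modes after Grimme, 1 M) alike the two barriers lie within 1.0 kcal/mol of each other. Step by step, the first reaction's barrier less the second's changes by +1.6 with zero-point energy, by -0.3 on the way to enthalpy, by +0.5 on the way to free energy and by -0.2 kcal/mol in the last step: together +1.6 kcal/mol, from -0.6 kcal/mol in electronic energy to +1.0 kcal/mol in free energy (low modes after Grimme, 1 M); a plus raises the first reaction's barrier against the second's. The largest of the four parts is that of zero-point energy; among pairs of this kind (a hydrogen at the changing bonds in one reaction alone; both from one molecule to one) chosen as this one is, computed alike, in which one step leads at all, it is that step in 74 of every 100. With zero-point energy the second reaction's barrier changes by -3.2 and the first reaction's by -1.6 kcal/mol: the lower step is the second reaction's.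

In the second reaction C12-H12 sits on the cage carbon that also holds O2, at a corner of the carbon ring that opens.

Before anything changes the first reaction has eleven bonds to hydrogen as drawn, the second six. The first reaction has eleven modes above 2,500 cm-1 in the reactant and eleven at the saddle point; the second has six and five; in both the first count equals the number of bonds to hydrogen atoms; the second reaction has one such mode fewer at its saddle point and one bond to hydrogen that breaks, C12-H12; the first reaction has none fewer and none that breaks. The first reaction's zero-point step has -0.3 from the modes above 2,500 cm-1 and -1.3 kcal/mol from all other modes together, the second's -4.6 and +1.4 kcal/mol: the part of the modes above 2,500 cm-1 is the lower in the second reaction. The zero-point step is the lower where a hydrogen is among the atoms whose bonds form or break, as in 79 of 100 pairs of this kind; here every pair of the kind is counted, whichever step leads, and only the two zero-point steps are compared. The modes above 2,500 cm-1 are the stretches of the bonds to hydrogen; in the second reaction the hydrogen whose bond breaks has no such stretch at the saddle point, and that stretch's zero-point energy comes off the barrier; all other modes together close again 2.7 kcal/mol of the gap of 4.3 kcal/mol that the modes above 2,500 cm-1 put between the two zero-point steps.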